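What happens to this bicyclic molecule when it comes apart, and how high is the barrier of that step?

Start with the groups that sit on the reacting atoms in the reaction as drawn, `FC(F)(F)[C:8]1=[C:6](C(F)(F)F)[C@:5]2(c3ccncc3)O[C@H:3]1[CH:4]=[CH:2]2>>FC(F)(F)[c:8]1[c:6](C(F)(F)F)[c:5](-c2ccncc2)o[cH:3]1.[CH:2]#[CH:4]`. As drawn, from left to right, this step is a retro-Diels-Alder loss of an alkyne from a 7-oxanorbornadiene to a furan.

The reactant has two bridgehead carbons, C5 and C3, linked in three ways: through the ring oxygen, through the alkene carbons C6 and C8, and through the alkene carbons C2 and C4. C5 has four neighbours: the oxygen, C6, C2 and a pyridyl ring, joined through the ring carbon opposite its nitrogen. C3 has the oxygen, C8, C4 and one hydrogen. C6 and C8 each bear a trifluoromethyl group and no hydrogen, while C2 and C4 each bear one hydrogen and no other substituent.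

Two bonds break: C5-C2 and C3-C4. These are the links that tie the unsubstituted bridge to the bridgeheads, so that bridge leaves as one unit, the acetylene `[CH:2]#[CH:4]`. The bond C4-C2, a double bond in the reactant, becomes its triple bond. In the other fragment, C5-C6 and C8-C3 gain double-bond character, and C6-C8 drops to a single bond in the alternating drawing of the ring. The oxygen keeps its bonds to C5 and C3.

What is new in `FC(F)(F)[c:8]1[cH:3]o[c:5](-c2ccncc2)[c:6]1C(F)(F)F` is the five-membered furan ring, made of the oxygen, C5, C6, C8 and C3. Each bridgehead has lost one carbon neighbour: C5 now bears the pyridyl ring as its substituent, and C3 bears its hydrogen.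

The geometries come from B3LYP-D3(BJ)/def2-SVP; the barriers, electronic energies in the gas phase, count from the reactant at its lowest located minimum. The barrier of this step: 35.3 kcal/mol at M06-2X/def2-TZVP; 39.7 kcal/mol at ωB97M-V/def2-TZVP; the move, +4.4 kcal/mol. Over 153 steps of the class, computed alike, that change has a median of +3.8 kcal/mol; its middle eight tenths run from +3.4 kcal/mol to +4.3 kcal/mol: this step lies over the upper end of that span. The barrier at M06-2X/def2-TZVP with the class's median added came within 0.5 kcal/mol of the barrier at ωB97M-V/def2-TZVP in eight of ten or more of these steps: allow for as much on a next step of the class. On this step itself 35.3 kcal/mol with the median added gives 39.1 kcal/mol, 0.6 kcal/mol from the 39.7 kcal/mol at ωB97M-V/def2-TZVP: outside that allowance.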